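The forecaster thought at once of the nitrogens, three of them in one ring. Here is what we have on the board: `[cH:8]1[cH:4][n:6][n:2][cH:1][n:7]1.N#CC[CH:3]=[CH2:11]>>N#CC[C@H:3]1[C@@H:1]2[N:2]=[N:6][C@@H:4]([CH:8]=[N:7]2)[CH2:11]1`. The step drawn here, read from left to right, is a Diels-Alder reaction of an azine with an alkene or allene. Partner A is `[cH:8]1[cH:4][n:6][n:2][cH:1][n:7]1`, which bears C1, N2, C4, N6, N7 and C8, and partner B is `[CH2:11]=[CH:3]CC#N`, which bears C3 and C11. Let us read the drawing slowly. The ring of partner A has six atoms: C1 sits between N2 and N7, and C4 sits between N6 and C8. The cyanomethyl group stands on C3, and C11 is the bare methylene end of the double bond. Two bonds form, C4-C11 and C1-C3, and the product is a bicycle with N6-N2 and C8-N7 as its double bonds.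

Now we follow the forecaster's reasoning, with only this drawing to go on. The forecaster reasoned that the three ring nitrogens pulled density from the ring carbons and made partner A the electron-poor partner. The forecaster judged partner B essentially unactivated, since the cyanomethyl group on C3 was not conjugated with the double bond. It reasoned that the lack of a strong donor on the alkene would weigh on the barrier. The forecaster argued that C1, flanked by two nitrogens, would be the more electrophilic end, while C4 would be less so. The bond C1-C3 should then be the shorter of the two, and C4-C11 should be somewhat longer. The forecaster pictured the ring losing much of its planarity by the saddle point, and a central transition state would go with that.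

We turn to the calculation. The level is ωB97M-V/def2-TZVP//B3LYP-D3(BJ)/def2-SVP in the gas phase, the energies are given in electronic energy and a barrier is counted from the separated molecules, unless something else is named. How high is the pass? The barrier in electronic energy above the separated molecules in the gas phase, always with the saddle point and the minima on both sides as optimised at B3LYP-D3(BJ)/def2-SVP, comes to 16.9 kcal/mol at B3LYP-D3(BJ)/def2-SVP, 24.5 kcal/mol at B3LYP/6-31G(d), 13.4 kcal/mol at PBE0-D3(BJ)/def2-SVP, 19.7 kcal/mol at ωB97X-D/def2-SVP and 20.7 kcal/mol at ωB97M-V/def2-TZVP. The blind forecast of 27.0 kcal/mol for the barrier in electronic energy above the separated molecules at ωB97M-V/def2-TZVP//B3LYP-D3(BJ)/def2-SVP in the gas phase proved 6.3 kcal/mol too high.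

Does the medium move it? Going from the gas phase to the SMD (solvation model based on density) continuum model of toluene at B3LYP-D3(BJ)/def2-SVP, in electronic energy, raises the barrier, counted from the separated molecules, by 1.6 kcal/mol. The whole step comes to a -19.8 kcal/mol reaction energy between the separate, relaxed molecules of the two sides, in electronic energy at ωB97M-V/def2-TZVP//B3LYP-D3(BJ)/def2-SVP in the gas phase.

What pays for the climb? The 22.3 kcal/mol of electronic energy to distort partner A, the 12.4 kcal/mol of electronic energy to distort partner B and the electronic interaction energy of -17.8 kcal/mol between them add up to the barrier of 16.9 kcal/mol in electronic energy above the separated molecules at B3LYP-D3(BJ)/def2-SVP in the gas phase. Among the frontier orbitals, the gap from the HOMO of partner B to the LUMO of partner A at B3LYP-D3(BJ)/def2-SVP, 5.6 eV, is smaller than the gap from the HOMO of partner A to the LUMO of partner B at B3LYP-D3(BJ)/def2-SVP, 6.2 eV. The bond orders are of Wiberg's kind, in the IAO basis and the charges are IAO charges, at B3LYP-D3(BJ)/def2-SVP. Now we follow the charge between the molecules: partner B has given up 0.08 e of charge at the transition state, and partner A has taken up 0.08 e of charge at the transition state.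

Let us stand at the saddle point and look at the two new bonds one at a time. At C1 we find a C1-C3 distance of 2.16 Å at the transition state. The forecast of 2.20 Å for C1-C3 proved 0.04 Å too long, which counts as a hit. Across the board at C4 we find a C4-C11 distance of 2.13 Å. The forecast of 2.31 Å for C4-C11 proved 0.18 Å too long.

How far have the bonds come? The two new bonds carry a bond order of 0.41 for C4-C11 and a bond order of 0.38 for C1-C3. Inside the ring we have a bond order of 1.64 for N6-N2 and a bond order of 1.61 for C8-N7. Putting the new bonds on a common scale, on average the two forming bonds stand at 41% of their change in bond order. The blind forecast that the transition state would be central holds: the saddle point is central.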